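Which bonds have to be made and broken in `C[CH:7](C[C:9](N)=[O:2])[CH:5]=O>>C[CH:7]1C[C:9]1(N)[O:2][CH:5]=O`, and how high is the barrier of the step?

The bonds that change in this step: a carbon-carbon bond forms, a carbon-oxygen bond forms, a carbon-carbon bond breaks and a carbon-oxygen double bond becomes a single bond; the members of its class, steps that start from one molecule, drawn from two public data sets and recomputed here, share this pattern. For the class it counts which bonds change and which of them share an atom, nothing else in the molecule; no member has more than 10 non-hydrogen atoms.

The bonds to make are C9-C7 and C5-O2, the bond to break is C7-C5, and C9-O2 drops to a single bond. The reactant is one open-chain molecule that carries an aldehyde and a primary amide. C7 is a branching carbon: it bears a methyl group, one hydrogen, a methylene carbon and the aldehyde carbon C5. C5 bears its own hydrogen and a doubly bonded oxygen, which is a different atom from O2. C9 is the amide carbon: it bears the amino group, the doubly bonded O2 and the methylene carbon. C7 and C9 are separated by that methylene carbon, and C5 and O2 are linked through C7, the methylene carbon and C9. At the saddle point C7, C5, O2 and C9 form a ring of four atoms. In the product, C9-C7 closes a ring of three carbons that includes the methylene carbon. C9 now bears the amino group and O2 on that ring, and C5-O2 makes a formate ester.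

Gas phase, electronic energies, barriers from the minimum at the reactant end of the path; the geometries come from B3LYP-D3(BJ)/def2-SVP.

The barrier of this step: 70.1 kcal/mol at M06-2X/def2-TZVP; 72.4 kcal/mol at ωB97M-V/def2-TZVP; the move, +2.3 kcal/mol. That move has a median of +0.6 kcal/mol in its class (119 steps computed alike) and runs from -1.3 kcal/mol to +2.0 kcal/mol in eight of ten: this step lies over the upper end of that span. A median move of +0.6 kcal/mol is less than the scatter around it: the allowance counts for more than the median; what carries over to a next step computed alike is the barrier at M06-2X/def2-TZVP plus the class's median, with an allowance of 1.9 kcal/mol, as an estimate of the barrier at ωB97M-V/def2-TZVP: the sum lay that near in eight of ten or more of the steps counted. If nothing is added, this step's barrier at M06-2X/def2-TZVP is 2.3 kcal/mol off the one at ωB97M-V/def2-TZVP; the sum with the median, 70.7 kcal/mol, is 1.7 kcal/mol off, within the allowance; that allowance is the span's longer side from the median: a step can lie beyond the end nearer the median and within the allowance. This step is one of the 119 steps counted.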